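On the board we have `CC/[CH:7]=[N+:9](/C)[O-:1].C/[CH:8]=[CH:3]/OC(F)(F)F>>CC[C@@H:7]1[N:9](C)[O:1][C@H:8](C)[C@H:3]1OC(F)(F)F`, and the bonds to make are C7-C3 and O1-C8. Two bonds form, and neither molecule loses an atom. C7-N9 drops to a single bond. C3-C8 drops to a single bond.

Let us read the partners carefully. C7 carries an ethyl group and is double-bonded to N9. N9 carries a methyl group and a formal positive charge, and O1, attached to N9, carries a formal negative charge. In the other molecule, C8 carries a methyl group and C3 carries an oxygen with a trifluoromethyl group on it. The drawn product has no formal charges, and it contains a five-membered ring with a nitrogen and an oxygen next to each other.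

As drawn, from left to right, this step is a 1,3-dipolar cycloaddition of a nitrone to an alkene.

The path between the two ends runs through the exo transition state. Endo and exo go by the alkene's methyl group here, and not by its ether group. How high is it? When someone quotes "the barrier" of this one saddle point, what are they quoting? If we keep the structures and change the level, what number comes out?

We need a convention before any energy goes on the board: unless the sentence names something else, read every energy as electronic energy at ωB97M-V/def2-TZVP on geometries from B3LYP-D3(BJ)/def2-SVP in the gas phase and every barrier as measured from the separated molecules. Counting this way, the calculation finds a 13.2 kcal/mol barrier at ωB97M-V/def2-TZVP//B3LYP-D3(BJ)/def2-SVP in the gas phase, in electronic energy, above the separated molecules for the exo transition state.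

Now we leave every atom where it stands and change only the level that evaluates the energy. For the whole row, keeping the structures of the saddle point and of the minima on both sides as B3LYP-D3(BJ)/def2-SVP gave them, the barrier in electronic energy above the separated molecules in the gas phase is 8.2 kcal/mol at B3LYP-D3(BJ)/def2-SVP, 13.9 kcal/mol at B3LYP-D3(BJ)/def2-TZVP, 11.6 kcal/mol at M06-2X/6-311+G(d,p), 9.5 kcal/mol at M06-2X/6-31G(d) and 13.2 kcal/mol at ωB97M-V/def2-TZVP.

The geometries came from the first level in that row, and the others can each be held against it. Beginning with the same functional, set against B3LYP-D3(BJ)/def2-SVP, B3LYP-D3(BJ)/def2-TZVP//B3LYP-D3(BJ)/def2-SVP raises the barrier, counted from the separated molecules, by 5.7 kcal/mol; both barriers are in electronic energy in the gas phase. Moving across to the other functional, set against B3LYP-D3(BJ)/def2-SVP, M06-2X/6-311+G(d,p)//B3LYP-D3(BJ)/def2-SVP raises the barrier, counted from the separated molecules, by 3.4 kcal/mol; both barriers are in electronic energy in the gas phase. With the remaining entry, set against B3LYP-D3(BJ)/def2-SVP, M06-2X/6-31G(d)//B3LYP-D3(BJ)/def2-SVP raises the barrier, counted from the separated molecules, by 1.3 kcal/mol; both barriers are in electronic energy in the gas phase.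

What remains is where the path ends, in the ring we drew. The step ends with a -21.1 kcal/mol reaction energy at B3LYP-D3(BJ)/def2-SVP in the gas phase, in electronic energy, between the minima at the two ends of the path. The same step shows a -28.1 kcal/mol reaction energy at ωB97M-V/def2-TZVP//B3LYP-D3(BJ)/def2-SVP in the gas phase, in electronic energy, between the minima at the two ends of the path.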